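I look at the step as drawn: `c1(nc(n[c:5]([Cl:3])n1)OCc1cc(OC)c(OC)c(OC)c1)N.c1ccc[n-:9]1>>COc1c(OC)c(OC)cc(COc2nc(N)n[c:5](n2)-[n:9]2cccc2)c1.[Cl-:3]`. The forecaster's first thought was that C5 should be strongly activated. The forecaster reasoned that C5 sits between two ring nitrogens and that chlorine withdraws further. The forecaster expected the amino and benzyloxy groups to weaken this activation somewhat.

I go with it to the bonds. Chloride should be a far more stable anion than the pyrrolide, so the step should be clearly exothermic. That would favour a somewhat early to central transition state. The forecaster reasoned that the pyrrolide is a delocalised, soft nucleophile. The forecaster argued that the new bond must be fairly well developed before charge flows into the ring. C5-N9 should therefore be only moderately longer than a finished bond. C5-Cl3 should be stretched noticeably beyond its normal length as charge builds on the chlorine.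

Then the barrier. The forecaster assumed that the bare anion would bind tightly to the substrate, probably at the amino group. The forecaster reasoned that this group is fairly acidic on this ring. That binding would have to be partly given up for the nitrogen to reach C5. The forecaster judged that this would raise the barrier. Its figure should come from weighing the activated ring against the stabilised nucleophile and that binding.

I write those guesses down and turn to the calculation. The change drawn is an attack of an anion at a halogen-bearing aromatic carbon. Both geometries and energies are those of OrbMol v2, which is a neural network potential. One convention comes first: energies are gas-phase electronic energy, measured from the complex of the two partners, where nothing else is named.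

I take the energy of the whole step. The step comes with a reaction energy of -38.1 kcal/mol, between the path's two minima, with the products still together as one complex. Next the height of the climb. The reactants face a 6.7 kcal/mol barrier. The blind forecast of 12.0 kcal/mol for the barrier lies 5.3 kcal/mol over the calculated value. A single starting conformer lies behind the barrier.

I turn to the two bonds. C5-N9 forms. C5-Cl3 breaks. A word on the scale: GFN2-xTB gave both the charges and the Wiberg bond orders. At the transition state I read a bond order of 0.30 for C5-N9 at the transition state and a bond order of 0.93 for C5-Cl3.

The entering nitrogen is my next question. The product has C5-N9 of length 1.39 Å at the product end of the path. The saddle point shows C5-N9 of length 2.18 Å at the saddle. The guess of 1.90 Å for C5-N9 is 0.28 Å shorter than the calculated value.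

Then the leaving chlorine. The reactant has C5-Cl3 measuring 1.75 Å at the path's reactant end. In the saddle point I find C5-Cl3 measuring 1.76 Å at the transition state. The guess of 2.05 Å for C5-Cl3 is 0.29 Å longer than the calculated value. The potential was built to copy ωB97M-V with def2-TZVPD. A correction fitted to DFT on like steps lowered the energy of the saddle point by three tenths of a kcal/mol.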